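Around the reacting atoms of `C/[C:5](=[CH:8]/[C:4](C(F)(F)F)=[O:2])[O:6][C:7](=O)c1ccccc1F>>C[C:5](/[CH:8]=[C:4](/C(F)(F)F)[O:2][C:7](=O)c1ccccc1F)=[O:6]`, C4 carries the trifluoromethyl group and O2, C5 carries a methyl group and O6, and C8 stands between C4 and C5. C7 is the carbonyl carbon of a benzoyl group with a fluorine ortho to that carbonyl. O2-C7 forms and O6-C7 breaks. C4-C8 rises to a double bond and C5-O6 rises to a double bond, while O2-C4 drops to a single bond and C8-C5 drops to a single bond. The step drawn here, read from left to right, is a 1,5-shift of an acyl group between the two oxygens of an enol ester of a 1,3-dicarbonyl compound.

The forecaster pictured a concerted passage through a roughly planar ring. It reasoned that the oxygen lone pairs and the pi system would reorganise at low cost. The forecaster expected the fluorinated ring to make C7 more electrophilic, and it expected the trifluoromethyl group to make O2 a poorer nucleophile. These two effects should cancel. The barrier should then lie between that of a simple rotation and that of an intermolecular acyl transfer. For the energy of the step, the forecaster reasoned that the destabilised trifluoromethyl ketone of the reactant would favour the product. It also reasoned that the product would lose some push-pull stabilisation with the trifluoromethyl group on its enol carbon. The two effects should nearly balance, and relief of the ketone should leave the step slightly downhill.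

For the numbers, energies are given in electronic energy at ωB97M-V/def2-TZVP//B3LYP-D3(BJ)/def2-SVP in the gas phase, unless something else is named, and a barrier is counted from the reactant at its lowest located minimum. The calculation arrives at a barrier of 16.2 kcal/mol in electronic energy above the reactant at its lowest located minimum at ωB97M-V/def2-TZVP//B3LYP-D3(BJ)/def2-SVP in the gas phase. Concerning this climb, the blind forecast of 27.0 kcal/mol for the barrier in electronic energy above the reactant at its lowest located minimum at ωB97M-V/def2-TZVP//B3LYP-D3(BJ)/def2-SVP in the gas phase came out 10.8 kcal/mol too high.

Zero-point energy is the vibrational energy that a molecule keeps even in its lowest vibrational state. With that term included, the saddle point stands at a barrier of 15.3 kcal/mol in electronic energy with zero-point energy above the reactant at its lowest located minimum at ωB97M-V/def2-TZVP//B3LYP-D3(BJ)/def2-SVP in the gas phase. Enthalpy comes next, with a barrier of 15.0 kcal/mol in enthalpy above the reactant at its lowest located minimum at ωB97M-V/def2-TZVP//B3LYP-D3(BJ)/def2-SVP in the gas phase. The harmonic treatment then brings a barrier of 16.3 kcal/mol in free energy (harmonic, 1 atm) above the reactant at its lowest located minimum at ωB97M-V/def2-TZVP//B3LYP-D3(BJ)/def2-SVP in the gas phase. A separate treatment of the low modes brings a barrier of 16.0 kcal/mol in free energy (low modes after Grimme, 1 atm) above the reactant at its lowest located minimum at ωB97M-V/def2-TZVP//B3LYP-D3(BJ)/def2-SVP in the gas phase. The standard state comes last, with a barrier of 16.3 kcal/mol in free energy (harmonic, 1 M) above the reactant at its lowest located minimum at ωB97M-V/def2-TZVP//B3LYP-D3(BJ)/def2-SVP in the gas phase and a barrier of 16.0 kcal/mol in free energy (low modes after Grimme, 1 M) above the reactant at its lowest located minimum at ωB97M-V/def2-TZVP//B3LYP-D3(BJ)/def2-SVP in the gas phase.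

All of these counts start from one zero. The end of the path on the reactant side offers a starting point of its own, and from there the calculation has a barrier of 16.1 kcal/mol in electronic energy above the minimum at the reactant end of the path at ωB97M-V/def2-TZVP//B3LYP-D3(BJ)/def2-SVP in the gas phase.

The step ends with a reaction energy of 0.2 kcal/mol in electronic energy between the minima at the two ends of the path at ωB97M-V/def2-TZVP//B3LYP-D3(BJ)/def2-SVP in the gas phase. It also has a reaction energy of 0.6 kcal/mol in electronic energy between the minima at the two ends of the path at B3LYP-D3(BJ)/def2-SVP in the gas phase. It further shows a reaction energy of 0.3 kcal/mol in electronic energy between the separate, relaxed molecules of the two sides at ωB97M-V/def2-TZVP//B3LYP-D3(BJ)/def2-SVP in the gas phase. The blind forecast of -2.0 kcal/mol for the reaction energy in electronic energy between the separate, relaxed molecules of the two sides at ωB97M-V/def2-TZVP//B3LYP-D3(BJ)/def2-SVP in the gas phase came out 2.3 kcal/mol too low.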